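The forecaster's first thought on seeing `[CH2:9]=[C:4](C)C` and `[H]/N=[C:6](\C)[O:8]C` was that the alkene would have to slot into a sigma bond of the second molecule. The forecaster reasoned that a four-centre addition of a sigma bond to a plain alkene should have poor orbital overlap. With nothing at hand to help a separation of charge, it expected the barrier to be very high. The forecaster argued that the lone pair on O8 conjugates with the carbon-nitrogen double bond, and that this conjugation would have to be given up. The forecaster thought the pairing of atoms would add to the cost. A nucleophilic alkene, it reasoned, would attack through C9 and put cationic character on C4, whereas the opposite pairing would get no help from polarisation. Some relief was expected from the pi system at C6 and from the oxygen lone pair reaching for C9.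

On geometry, the forecaster pictured C6-O8 as substantially stretched at the saddle point, with the methoxy group expected to sit as a weakly bound fragment. The forecaster expected the O8-C9 contact to be long there as well. With one bond well stretched and the other not complete, the forecaster judged that the transition state should count as central.

For my own bookkeeping, the drawn change is `C[C:4](C)=[CH2:9].[H]/N=[C:6](\C)[O:8]C>>[H]/N=[C:6](\C)[C:4](C)(C)[CH2:9][O:8]C`. C6-C4 forms, O8-C9 forms, C6-O8 breaks, and C4-C9 drops to a single bond. The four reacting atoms make a ring of four at the transition state, and the product is one molecule, `[H]/N=C(\C)C(C)(C)COC`.

Bond orders (Wiberg, IAO basis) and IAO charges are ours, at B3LYP-D3(BJ)/def2-SVP on the geometries of the RGD1 data set. The saddle point and the energies are that set's own: electronic energies at B3LYP-D3/TZVP in the gas phase, each side as the set optimised it, each molecule on its own. The set assigned the saddle point to this reaction with a trained classifier, and it reports no path followed from it at a DFT level.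

Geometry comes ahead of the energies in these notes. For the new carbon-carbon contact the optimised saddle point has a C6-C4 distance of 1.96 Å at the transition state. The new carbon-oxygen contact comes out as an O8-C9 distance of 1.86 Å. On that contact: the forecast of 2.10 Å for O8-C9 came out 0.24 Å too long. The imidate's own carbon-oxygen bond shows a C6-O8 distance of 1.63 Å. The forecast of 1.95 Å for C6-O8 came out 0.32 Å too long.

Next the bond orders. The alkene bond keeps a bond order of 1.26 for C4-C9. For the two new bonds, the bond order of C6-C4 at the transition state, 0.48, and that of O8-C9, 0.45, are about the same. As shares of change: C6-C4 has made 50% of its change in bond order at the transition state, O8-C9 has made 47% of its change in bond order, and C6-O8 has made 40% of its change in bond order. On average the three forming and breaking bonds stand at 46% of their change in bond order. Worth noting beside these is a synchronicity of 0.94 at the transition state. As for where the saddle point sits, the blind forecast that the transition state would be central holds: this is a central transition state.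

Now the energies. The two sides differ by a reaction energy that comes to -5.8 kcal/mol. The way back has a reverse barrier of 73.5 kcal/mol above the product. In the forward direction the calculation finds a 67.7 kcal/mol barrier above the separate reactants. Regarding this height, the blind forecast of 85.0 kcal/mol for the barrier came out 17.3 kcal/mol too high.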